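Question: what can be said about the barrier of `C/[CH:2]=[CH:1]\N.C#[C:9][NH2:4]>>C#[C:9][CH:2](C)[CH:1](N)[NH2:4]` before anything is computed for this molecule, and how does that statement compare with the calculation?

The answer starts from the drawings. The partners are `C/[CH:2]=[CH:1]\N` and `C#[C:9][NH2:4]`, and the product is `C#[C:9][CH:2](C)[CH:1](N)[NH2:4]`. In the enamine partner, C1 carries an amino group and C2 carries a methyl group, and the two carbons are joined by a double bond. In the other partner, the nitrogen N4 is attached to the alkyne carbon C9. In the product, C9 is attached to C2 and N4 is attached to C1. Two bonds form, C2-C9 and C1-N4. One bond breaks, N4-C9. The bond C1-C2 drops to a single bond. The four reacting atoms C1, C2, C9 and N4 form a ring of four atoms at the transition state.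

To which group of computed reactions does this bond change belong? The members of the class share this much: C2-C9 and C1-N4 form, N4-C9 breaks, and C1-C2 changes its bond order, from two reactant molecules, in the RGD1 data set, computed anew at B3LYP-D3(BJ)/def2-SVP. Nothing else is shared by rule. The numbers of the class are counted over 47 of the reactions of this class from the RGD1 data set that we have computed anew, each with a path of our own that joins its two ends.

An energy needs its convention: what follows is electronic energy at ωB97M-V/def2-TZVP on geometries from B3LYP-D3(BJ)/def2-SVP in the gas phase wherever nothing else is named, with each barrier counted from the complex of the two partners. The anchor is a median barrier of the class of 56.5 kcal/mol in electronic energy above the complex of the two partners. Toward the bottom of the spread stands a 10th-percentile barrier of the class of 45.6 kcal/mol. The companion figure for the energy balance is a median reaction energy of the class of -6.9 kcal/mol in electronic energy.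

What does the card say for the present case? Here the class card's estimate of 56.7 kcal/mol for the barrier in electronic energy above the complex of the two partners at ωB97M-V/def2-TZVP//B3LYP-D3(BJ)/def2-SVP in the gas phase, made without this reaction, came out 12.1 kcal/mol too high. How reliable is such a number when tested on the card's own reactions? The test yields a mean absolute error of 7.3 kcal/mol for the card's own estimate of the barrier in electronic energy (the median of the other members), each member left out in turn, and for 15% of the members the left-out estimate lies within two kcal/mol of the calculated barrier.

Now the case itself. The path located for this pair of partners has a barrier of 44.6 kcal/mol in electronic energy above the complex of the two partners at ωB97M-V/def2-TZVP//B3LYP-D3(BJ)/def2-SVP in the gas phase. Its two ends are separated by a reaction energy of -17.9 kcal/mol in electronic energy between the minima at the two ends of the path at ωB97M-V/def2-TZVP//B3LYP-D3(BJ)/def2-SVP in the gas phase.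

The lengths come next. For the bond from carbon to nitrogen that forms, the card holds a median C1-N4 length of 2.02 Å at the transition states of the class; for the one that breaks, it holds a 90th-percentile N4-C9 length of 1.61 Å. How do the three estimates of length stand against the optimised saddle point? For the carbon-carbon bond, the class card's estimate of 1.80 Å for C2-C9 at the transition state, made without this reaction, came out 0.25 Å too long. For the new bond to nitrogen, the class card's estimate of 2.02 Å for C1-N4 at the transition state, made without this reaction, came out 0.02 Å too short. For the bond that is given up, the class card's estimate of 1.54 Å for N4-C9 at the transition state, made without this reaction, came out 0.05 Å too long. The saddle point itself shows C2-C9 at 1.55 Å and C1-N4 at 2.04 Å and N4-C9 at 1.49 Å at the transition state.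

How far has each bond come there? On terms, by bond order is meant the Wiberg bond order in the IAO basis, at B3LYP-D3(BJ)/def2-SVP. By that measure, at the transition state, C2-C9 is further along than C1-N4, and at the transition state, N4-C9 is less advanced than C2-C9. As for the place of the saddle point along the path, the transition state is central.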